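Take the reaction `[H]/N=[C:1](\C)[CH2:3][N:7]=[O:2]>>[H]/N=[C:1](\C)[N+:7]([O-:2])=[CH2:3]` and read the groups at the reacting atoms off the drawing: C1 carries a methyl group and a doubly bonded imine nitrogen with its one hydrogen, C3 is a methylene carbon, and N7 is the nitrogen of a nitroso group, with O2 as its oxygen. This step is classed by the bonds that change in it: a carbon-nitrogen bond forms, a carbon-carbon bond breaks, a carbon-nitrogen single bond becomes a double bond and a nitrogen-oxygen double bond becomes a single bond; the other members are steps that start from one molecule, taken from a public data set and computed anew, that share this pattern. Membership goes by the changing bonds and by which of them share an atom, not by what else the molecule bears; the largest member has 9 non-hydrogen atoms.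

What is the reactant, then? You have an open chain of six non-hydrogen atoms with no ring and no formal charge, and C3 stands between C1 and N7. Which atom changes its partner? C1 does: it is bound to C3 on the left of the arrow and to N7 on the right, a shift of one carbon from a carbon to the neighbouring nitrogen. Now take the bonds one by one. C3-C1 breaks and C1-N7 forms. C3-N7, drawn single in the reactant, rises to a double bond, and N7-O2 drops to a single bond. What is new in the product? N7 now bears three non-hydrogen neighbours and a positive formal charge, O2 bears a negative formal charge, and C1 has two nitrogens on it. At the saddle point, three of the four labelled atoms form a ring, and the other labelled atom lies outside it.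

Counted from the minimum at the reactant end of the path: electronic energies, gas phase, geometries from B3LYP-D3(BJ)/def2-SVP throughout. 44.8 kcal/mol at B3LYP-D3(BJ)/def2-SVP, 48.5 kcal/mol at ωB97M-V/def2-TZVP: this step's barrier moves by +3.7 kcal/mol between the two. Of its class 33 steps are computed alike: for them that move has a median of +4.0 kcal/mol, and eight of ten lie between +2.6 kcal/mol and +5.7 kcal/mol: this step lies inside that span. The barrier at ωB97M-V/def2-TZVP of a next step computed alike is estimated by its barrier at B3LYP-D3(BJ)/def2-SVP with the class's median added, give or take 1.7 kcal/mol: it held in eight of ten or more of these steps. Left as it stands, this step's 44.8 kcal/mol at B3LYP-D3(BJ)/def2-SVP lies 3.7 kcal/mol from its barrier at ωB97M-V/def2-TZVP; once the median is added the distance is 0.3 kcal/mol (the sum: 48.8 kcal/mol): within the allowance. This step belongs to the 33 steps counted.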